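`[RhH:1]<-1(<-[C-]#[O+])(<-[CH2:4]=[CH:3]1[C@H](OC/C=C/c1ccc(cc1)O)c1ccc(O)cc1)(<-[C-]#[O+])<-[P:5](C1CCCCC1)(C1CCCCC1)C1CCCCC1`

A: Begin with what stays put on both sides: the cyclohexyl rings on P5, both phenol rings with their hydroxyl groups, the ether oxygen, the inner carbon-carbon double bond of the side chain, and the carbon that carries an aryl ring and that oxygen together.

B: Here is the whole step. `[RhH:1]<-1(<-[C-]#[O+])(<-[CH2:4]=[CH:3]1[C@H](OC/C=C/c1ccc(cc1)O)c1ccc(O)cc1)(<-[C-]#[O+])<-[P:5](C1CCCCC1)(C1CCCCC1)C1CCCCC1>>[Rh:1](<-[C-]#[O+])(<-[C-]#[O+])(<-[P:5](C1CCCCC1)(C1CCCCC1)C1CCCCC1)[C@@H:3]([CH3:4])[C@@H](c1ccc(cc1)O)OC/C=C/c1ccc(cc1)O`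

A: The neural network potential OrbMol v2 yielded both energies and geometries.

B: What sits on the metal before anything moves?

A: The ligands on Rh1 at the start include tricyclohexylphosphine and two carbon monoxide ligands. Rh1 also carries the hydrogen H1 and the end of the side chain, C3 and C4. An arrow in the drawing shows a ligand atom that lends electrons to the metal, and arrows from neighbouring carbons stand together for one side-on hold.

B: And what moves?

A: What happens here is a hydride shift from rhodium to the end carbon of a bound alkene.

B: In the drawing C4-H1 forms while Rh1-H1 and Rh1-C4 break. Rh1-C3 survives, with Rh1 now on the inner carbon of an alkyl group and C4 ending as a methyl group.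

A: How does the alkene lie against the hydrogen at the outset?

B: The alkene starts turned across the bond from Rh1 to H1 and must line up on the way.

A: Were other arrangements around rhodium tried?

B: Forms with the ligands rearranged were not computed.

A: Where is the travelling hydrogen at the top?

B: Rh1-H1 is 1.55 Å at the outset and 1.62 Å at the top, and at the top C4-H1 is 1.57 Å, at the finish 1.09 Å.

A: Does the metal still hold both alkene carbons there?

B: At the top Rh1-C4 comes to 2.24 Å, and Rh1-C3 comes to 2.13 Å at the top.

A: What of the carbon-carbon bond between them?

B: C3-C4 is 1.43 Å at the top, against 1.40 Å at the outset and 1.53 Å at the finish.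

A: How sharp is the angle at the metal, and what does the phosphine do?

B: At the top the angle C3-Rh1-H1 comes to 75°. Rh1-P5 moves from 2.42 Å at the outset to 2.39 Å at the top.

A: Which energies do we read?

B: OrbMol v2 was fitted to ωB97M-V/def2-TZVPD, and a small network taught at that level on like steps corrected the electronic energies.

A: Zero-point energy is not part of the electronic energies, while a hydrogen moves in this step.

B: Gas-phase electronic energy is meant, measured from the starting form.

A: The hydrogen shift then faces a 16.4 kcal/mol barrier.

B: The barrier comes from one starting conformer.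

A: Where does the step end up?

B: The second minimum sits 5.9 kcal/mol below the first.

A: From that alkyl complex, the reverse shift meets a return barrier of 22.3 kcal/mol.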